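The two molecules are a formimidic acid, in which an imine nitrogen and a hydroxyl group share one carbon, and N-methylformamide, in which a formyl carbon is joined to a methylamino nitrogen: `[H]/[N:5]=[CH:4]\O.C[NH:9][CH:1]=O>>C[NH:9][NH:5][C@H:4](O)[CH:1]=O`. In the drawn product the imine unit stands between the two atoms of the former amide bond. C1-C4 forms, N9-N5 forms, N9-C1 breaks, and the reacting atoms make a ring of four atoms at the transition state. In the computed path, at the reactant end of the path the two partners lie side by side in one complex.

Reactant end of the path, transition state, product end: in that order, the Wiberg orders (IAO basis, at B3LYP-D3(BJ)/def2-SVP) of the bonds that change: C1-C4 0.00, 0.59, 0.94; N9-N5 0.00, 0.47, 1.01; N9-C1 1.31, 0.81, 0.03; C4-N5 1.89, 1.25, 1.02. C1-C4 joins the formyl carbon to the hydroxyl-bearing carbon, and N9-C1 is the amide bond of the formamide; among the bonds that form or break the one furthest along at the transition state is C1-C4, which forms, at 63% of its change in bond order; the one least far along is N9-C1, which breaks, at 38%.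

Again reactant end, transition state, product end of the path: the labelled atoms' IAO charges, at B3LYP-D3(BJ)/def2-SVP, in e: C1 0.31, 0.26, 0.26; N9 -0.30, -0.27, -0.31; N5 -0.49, -0.28, -0.31; C4 0.22, 0.11, 0.15. C4 is the carbon of the imidic acid that carries the hydroxyl group, with the imine nitrogen next to it, and on the way to the transition state C4 has become more negative by 0.11 e: the largest such shift among the labelled atoms. N5 is that imine nitrogen, which bears one hydrogen and is drawn in the product as an amine nitrogen bonded to the methylamino nitrogen; the largest shift toward positive charge among the labelled atoms on the way to the transition state is N5's: 0.21 e. Signs left aside, there is less charge on the labelled atoms at the transition state than at the reactant end of the path or at the product end. The Wiberg orders of an atom's own changing bonds, summed at the reactant end of the path, then at the transition state, then at the product end: C4 (C1-C4 and C4-N5): 1.89, 1.84, 1.96, with a value at the transition state that is neither its lowest nor its highest by as much as 0.10; N5 (N9-N5 and C4-N5): 1.89, 1.72, 2.03, with its lowest value at the transition state.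

For this insertion of the imine unit into the amide bond the calculation gives a barrier of 83.4 kcal/mol in electronic energy above the separated molecules at ωB97M-V/def2-TZVP//B3LYP-D3(BJ)/def2-SVP in the gas phase.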